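A: The forecaster saw the two drawn structures, `C/[N:8]=[N:1]/[C:2]([NH2:7])=O` and `CN(N)N=C=O`, and the list of bonds that change. It saw no energy, no length and no geometry of the saddle point.

B: What do the drawings alone say?

A: The amino nitrogen N7 sits on the carbonyl carbon C2 in the reactant and on the methyl-bearing nitrogen N8 in the product. C2-N7 breaks and N7-N8 forms. The reacting atoms N7, C2, N1 and N8 make a ring of four atoms at the transition state.

B: How did the reasoning go from there to a barrier?

A: The forecaster reasoned that a shift of an amino group through so small a ring would find no helpful orbital overlap on its way. It thought the amide nitrogen should be a poor leaving group, since its lone pair was assumed to be shared with the carbonyl group and that sharing would have to be given up. The forecaster judged that N8 would not be eager to take a new substituent. A tight saddle point and a costly climb were therefore expected.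

B: And the look of the saddle point?

A: The forecaster argued that the product would give up the conjugation of the azo and carbonyl groups, so it expected an uphill step. From that it inferred that the saddle point should lie late, with C2-N7 expected to be largely broken and N7-N8 expected to be substantially made.

B: Then the geometry. Where does the migrating nitrogen stand?

A: The new bond is found as N7-N8 at 1.85 Å at the transition state, and the forecast of 1.80 Å for N7-N8 was 0.05 Å too short, which counts as a hit.

B: And the old bond to carbon?

A: It starts with C2-N7 at 1.35 Å at the reactant end of the path. The optimised saddle point has C2-N7 at 1.57 Å at the transition state. The forecast of 1.90 Å for C2-N7 was 0.33 Å too long.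

B: Lengths are one gauge. What of the bond orders?

A: A word on definitions: the charges are IAO charges and the bond orders are of Wiberg's kind, in the IAO basis, at B3LYP-D3(BJ)/def2-SVP. By that gauge N7-N8 stands at 59% of its change in bond order at the transition state, and C2-N7 stands at 37% of its change in bond order. In the calculation, on average the two forming and breaking bonds stand at 48% of their change in bond order.

B: What does that make of the position on the path?

A: Regarding position, the blind forecast that the transition state would be late does not hold: the saddle point is central.

B: Now the height. On what footing are the energies?

A: Throughout, energies are given in electronic energy at ωB97M-V/def2-TZVP//B3LYP-D3(BJ)/def2-SVP in the gas phase, unless something else is named, and a barrier is counted from the minimum at the reactant end of the path. The step ends with a 30.4 kcal/mol reaction energy in electronic energy between the minima at the two ends of the path at ωB97M-V/def2-TZVP//B3LYP-D3(BJ)/def2-SVP in the gas phase.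

B: And the climb itself?

A: The calculation finds a 68.8 kcal/mol barrier in electronic energy above the minimum at the reactant end of the path at ωB97M-V/def2-TZVP//B3LYP-D3(BJ)/def2-SVP in the gas phase. For this height, the blind forecast of 54.0 kcal/mol for the barrier in electronic energy above the minimum at the reactant end of the path at ωB97M-V/def2-TZVP//B3LYP-D3(BJ)/def2-SVP in the gas phase was 14.8 kcal/mol too low.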